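You will find the bonds that have to be made and broken in this reaction: `CC(C)OC/[CH:4]=[O+:3]/[BH3-:6]>>CC(C)OC[CH2:4][O:3][BH2:6]`. H6-C4 has to form and B6-H6 has to break. As drawn, from left to right, this step is a hydride shift from boron to carbon in the Lewis adduct of a borane and a carbonyl compound.

So what are you looking at on the left? It is one molecule, neutral overall, and it carries two formal charges: a plus on O3 and a minus on B6. O3 has a double bond to C4 and a single bond to B6. Count the neighbours of B6 and you get four: O3 and three hydrogens, one of which is H6. And what sits at C4? It has O3, one hydrogen of its own and a methylene carbon, which makes three neighbours. That methylene carbon is tied to an ether oxygen, and the ether oxygen bears an isopropyl group. Does either side hold a ring as drawn? Neither does: this is an open chain from the isopropyl group through to boron.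

Now read the right-hand side. The new bond is H6-C4, and C4-O3 drops to a single bond. C4 now has four neighbours: O3, the methylene carbon and two hydrogens. B6 bears two hydrogens, and both formal charges are gone. Which atom has changed its partner? H6 alone, and so reactant and product hold the same atoms. A single line joins O3 to B6 on both sides as drawn, and the ether chain is drawn alike on both sides.

The geometries come from B3LYP-D3(BJ)/def2-SVP; the barriers, electronic energies in the gas phase, count from the reactant at its lowest located minimum. Between M06-2X/def2-TZVP and ωB97M-V/def2-TZVP this step's barrier moves by -0.4 kcal/mol: from 13.5 kcal/mol to 13.1 kcal/mol. In its class, 151 steps computed alike, the same change comes to 0.0 kcal/mol in the median and to between -0.3 kcal/mol and +0.3 kcal/mol in eight of ten: this step lies under the lower end of that span. Between M06-2X/def2-TZVP and ωB97M-V/def2-TZVP the class's median move is small, 0.0 kcal/mol: on a next step of this class computed alike it is the allowance that counts: 0.3 kcal/mol around the barrier at M06-2X/def2-TZVP with the median added, as in eight of ten or more of these steps. This step's own sum, 13.5 kcal/mol, misses its barrier at ωB97M-V/def2-TZVP by 0.4 kcal/mol: more than the allowance; taken as it is, the barrier at M06-2X/def2-TZVP misses that at ωB97M-V/def2-TZVP by 0.4 kcal/mol; this step is itself among the 151 steps counted.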